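`CC(=O)/[CH:2]=[N+:8](/C)[O-:4].C1CC1[N:6]=[CH2:9]`

Notes to self, on what "the barrier" means for this one step. The ring of atoms in which the bonds change has five members, C2, N8, O4, C9 and N6, and the step is `CC(=O)/[CH:2]=[N+:8](/C)[O-:4].C1CC1[N:6]=[CH2:9]>>CC(=O)[C@@H:2]1[N:8](C)[O:4][CH2:9][N:6]1C1CC1`. The step drawn here, read from left to right, is a 1,3-dipolar cycloaddition of a nitrone to an imine.

Read the two sides against each other. On the left, C2 carries the acetyl group and is double-bonded to N8. N8 carries the methyl group and O4, with a positive formal charge on N8 and a negative one on O4. In the other molecule, N6 carries the cyclopropyl group and is double-bonded to the methylene end, C9. On the right, C2 is bonded to N6 and O4 to C9, so C2-N6 and O4-C9 are the two new bonds and the ring closes. C2-N8 drops to a single bond, and N6-C9 drops to a single bond as well. Both formal charges are gone. The saddle point in question is the exo one, with the acetyl carbonyl group s-trans to the reacting C2-N8 double bond.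

There is one saddle point here, and I want to pin down what gets quoted for it. How high is it? From where is it counted? What happens to the number when the same geometries go to other methods?

For the numbers below, here the level is ωB97M-V/def2-TZVP//B3LYP-D3(BJ)/def2-SVP in the gas phase, energies are told in electronic energy and a barrier is measured from the separated molecules, save where something else is named. The calculation gives this saddle point an 18.3 kcal/mol barrier at ωB97M-V/def2-TZVP//B3LYP-D3(BJ)/def2-SVP in the gas phase, in electronic energy, above the separated molecules.

Now the starting point of the count. The two molecules also form a complex, the minimum at the reactant end of the path, and that minimum is a zero of its own. From that zero, the same saddle point carries a 21.9 kcal/mol barrier at ωB97M-V/def2-TZVP//B3LYP-D3(BJ)/def2-SVP in the gas phase, in electronic energy, above the complex of the two partners. The distance between the two zeros has a figure of its own too. Counted from the complex of the two partners the barrier in electronic energy at B3LYP-D3(BJ)/def2-SVP in the gas phase is 5.8 kcal/mol higher than counted from the separated molecules. The depth of the complex is no sharp number here: in a double-zeta basis close partners borrow each other's basis functions, and that lowers both the complex and the transition state by a few kcal/mol against the separated molecules.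

That settles what I wanted to note on the zero. Next comes the method, with the structures kept fixed. One set of structures, the saddle point and the minima on both sides as optimised at B3LYP-D3(BJ)/def2-SVP, gives a barrier in electronic energy above the separated molecules in the gas phase of 16.4 kcal/mol at B3LYP-D3(BJ)/def2-SVP, 17.3 kcal/mol at M06-2X/6-311+G(d,p), 15.1 kcal/mol at M06-2X/6-31G(d), 21.4 kcal/mol at ωB97X-D/def2-TZVP and 18.3 kcal/mol at ωB97M-V/def2-TZVP.

Each of these can also be set against the value from the geometry's own method, one at a time. Taking the shifts in turn, from B3LYP-D3(BJ)/def2-SVP to M06-2X/6-311+G(d,p)//B3LYP-D3(BJ)/def2-SVP the barrier, counted from the separated molecules, moves by 0.9 kcal/mol: the two values count as about the same; both barriers are in electronic energy in the gas phase. Next in line, from B3LYP-D3(BJ)/def2-SVP to M06-2X/6-31G(d)//B3LYP-D3(BJ)/def2-SVP the barrier, counted from the separated molecules, falls by 1.3 kcal/mol; both barriers are in electronic energy in the gas phase. And for the remaining one, from B3LYP-D3(BJ)/def2-SVP to ωB97X-D/def2-TZVP//B3LYP-D3(BJ)/def2-SVP the barrier, counted from the separated molecules, rises by 5.0 kcal/mol; both barriers are in electronic energy in the gas phase.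

What does the step end on? It leads to the ring `CC(=O)[C@@H:2]1[N:8](C)[O:4][CH2:9][N:6]1C1CC1`, with O4 now bonded to C9 and C2 bonded to N6. The closure has a -8.4 kcal/mol reaction energy at B3LYP-D3(BJ)/def2-SVP in the gas phase, in electronic energy, between the minima at the two ends of the path. The step also carries a -16.1 kcal/mol reaction energy at ωB97M-V/def2-TZVP//B3LYP-D3(BJ)/def2-SVP in the gas phase, in electronic energy, between the minima at the two ends of the path.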